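`c1ccc([C:6](=[O:5])[N-:4][N+:8]#[C:9]c2ccncc2)cc1`

The bonds to be made and altered, C9-O5, N4-C6, C9-N8 and C6-O5, are read from the labelled reaction `c1ccc([C:6](=[O:5])[N-:4][N+:8]#[C:9]c2ccncc2)cc1>>c1ccc(-[c:6]2[o:5][c:9](-c3ccncc3)[n:8][n:4]2)cc1`. The step drawn here, read from left to right, is a ring closure of an N-acyl nitrile imine to a 1,3,4-oxadiazole.

The reactant is built around an unbranched row of five heavy atoms: O5, C6, N4, N8 and C9. O5 is a carbonyl oxygen, joined by a double bond to C6. Besides O5 and N4, C6 carries a phenyl ring. N4 is drawn with a formal negative charge and N8 with a formal positive charge, and the molecule as a whole is neutral. N4 and N8 are linked by a single bond, and N8 is joined to C9 by a triple bond. C9 carries a pyridine ring, attached through the ring carbon opposite the ring nitrogen.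

The one bond that forms is C9-O5, between the two ends of the row. No bond breaks as drawn, and no hydrogen moves. The other three listed bonds change in order. With the product ring written in alternating single and double bonds, C6-O5 drops to a single bond and N4-C6 rises to a double bond. C9-N8, a triple bond in the reactant, is a double bond in the product.

What is new in the product is a five-membered ring of two carbons, two nitrogens and one oxygen, and the drawing has lost both formal charges. O5 now bridges C6 and C9, while C6 still bears the phenyl ring and C9 the pyridine ring.

Barriers from the reactant at its lowest located minimum, in electronic energy, in the gas phase, on geometries optimised at B3LYP-D3(BJ)/def2-SVP. Between B3LYP/def2-SVP and B3LYP-D3(BJ)/def2-SVP this step's barrier moves by -1.2 kcal/mol: from 7.5 kcal/mol to 6.3 kcal/mol. Its class, 44 steps computed alike, has a median of -1.2 kcal/mol for that change, with eight of ten from -1.3 kcal/mol to -0.9 kcal/mol: this step lies inside that span. What to allow for on a next step of this class computed alike: 0.3 kcal/mol around the barrier at B3LYP/def2-SVP with the class's median added, as in eight of ten or more of these steps. On this step itself 7.5 kcal/mol with the median added gives 6.3 kcal/mol, 0.0 kcal/mol from the 6.3 kcal/mol at B3LYP-D3(BJ)/def2-SVP: within that allowance.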